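`COC(=O)[N-:3][N+:5](C)=[CH2:9].N#CC[CH:1]=[CH2:8]`

Two bonds have to be made, C9-C8 and N3-C1, in the reaction `COC(=O)[N-:3][N+:5](C)=[CH2:9].N#CC[CH:1]=[CH2:8]>>COC(=O)[N:3]1[N:5](C)[CH2:9][CH2:8][C@H:1]1CC#N`. The step drawn here, read from left to right, is a 1,3-dipolar cycloaddition of an azomethine imine to an alkene. The left-hand molecule, `[CH2:9]=[N+:5](C)[N-:3]C(=O)OC`, presents a chain of three atoms: N3, N5 and C9. N3 carries a formal negative charge and a methoxycarbonyl group. N5 carries a formal positive charge and a methyl group, and it is doubly bonded to C9, a methylene end. The second molecule, `[CH2:8]=[CH:1]CC#N`, is an alkene: C8 is a methylene end, and C1 bears one hydrogen and a cyanomethyl group. The product, `COC(=O)[N:3]1[C@H:1](CC#N)[CH2:8][CH2:9][N:5]1C`, has no formal charge on either nitrogen, and its ring has five members, two nitrogens and three carbons. New on the product side are C9-C8 and N3-C1. No atom leaves either reactant, and no connection between atoms is lost outright: C9-N5 drops to a single bond, and C8-C1 drops to a single bond. In the product, N3 is bonded to N5, C1 and the carbonyl carbon of the methoxycarbonyl group. C1 is a stereocentre as drawn, bonded to N3, C8, the cyanomethyl group and one hydrogen. Electronic energies in the gas phase are used throughout; the geometries come from B3LYP-D3(BJ)/def2-SVP and stay the same at both levels; a reaction energy is the difference between the separate, relaxed molecules of the two sides. This step's reaction energy is -46.2 kcal/mol at B3LYP/def2-SVP and -53.7 kcal/mol at B3LYP-D3(BJ)/def2-SVP: the reaction energy shifts by -7.5 kcal/mol. In this class, with 238 steps counted, the shift has its median at -8.8 kcal/mol; -10.7 kcal/mol to -7.3 kcal/mol holds eight of ten; this step is among those counted and lies inside that span. Given a further step of the class, the estimate of the reaction energy at B3LYP-D3(BJ)/def2-SVP is the value at B3LYP/def2-SVP less 8.8 kcal/mol, allowing 1.9 kcal/mol (how far that span reaches from its median); the margin tells how well the one level can stand in for the other in this class, not how accurate either is. On this step: -46.2 kcal/mol less 8.8 kcal/mol gives -55.0 kcal/mol, where B3LYP-D3(BJ)/def2-SVP gives -53.7 kcal/mol, 1.3 kcal/mol away, inside the margin.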